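What is the barrier of the step `C(=O)(OC[C@H]1OC(=O)N[C@@H]1C[N:8]1CCN(c2ccccc2)CC1)CCC.c1c(ccc([CH2:6][Br:5])c1)F>>c1([CH2:6][N+:8]2(CCN(CC2)c2ccccc2)C[C@H]2NC(=O)O[C@@H]2COC(CCC)=O)ccc(cc1)F.[Br-:5]`, and how long are the two changing bonds at the saddle point?

The forecaster saw the structures, the bonds that change, the level and the medium, and it saw no number of the calculation. The change drawn is a halide displacement at carbon by a tertiary amine. The forecaster reasoned that N8 should be the better nucleophile of the two ring nitrogens. It expected attack on C6 from the back and loss of bromide on the opposite side. The forecaster argued that charge would separate in forming the ammonium cation and the bromide anion, and it expected a late transition state. The aryl ring at C6 should help at the nearly planar carbon, and bromide should be a good leaving group. The branched substituent on N8 should hamper the approach to C6 moderately. The forecaster assumed that the carbamate hydrogen near N8 would bind the departing bromide, and it expected a lower electronic barrier from this. Dispersion contact between the rings should help further. The forecaster reasoned that joining two molecules into one would add a cost in translational and rotational entropy, and it expected the free energy barrier to carry that cost. It expected C6-Br5 to be stretched well beyond its normal value. It reasoned that a benzylic transition state should be somewhat loose, and it expected N8-C6 to remain clearly longer than in the product.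

OrbMol v2 (a neural network potential) produced the structures and energies. For what comes next, energies are gas-phase free energy (Grimme's treatment of low modes, 1 atm and 298 K), measured from the isolated molecules, if nothing else is said. The step faces a barrier that comes to 32.6 kcal/mol. The blind guess of 25.0 kcal/mol for the barrier lay 7.6 kcal/mol too low. The path started from a single initial conformer.

Now the geometry of the saddle point. For the bonds, GFN2-xTB gave charges and Wiberg bond orders. The saddle point shows an N8-C6 bond order of 0.31 at the saddle point and a C6-Br5 bond order of 0.47. The three reacting atoms stand with N8-C6-Br5 at 158° at the saddle.

For the new bond, the computation returns N8-C6 measuring 1.53 Å at the path's end and N8-C6 measuring 2.04 Å at the transition state. The guess of 2.08 Å for N8-C6 proved 0.04 Å too long. The breaking bond shows C6-Br5 at 1.97 Å at the start of the path and C6-Br5 measuring 2.56 Å at the saddle. The forecast of 2.50 Å for C6-Br5 ended up 0.06 Å too short. The potential imitates ωB97M-V with def2-TZVPD.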